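Which bonds have to be made and broken, and between which named atoms, in `Fc1ccccc1[CH2:4][OH:3].C[N:2]=[CH2:8]>>Fc1ccccc1[CH:4]=[O:3].C[NH:2][CH3:8]`?

The step drawn here, read from left to right, is an uncatalysed transfer of two hydrogens from an alcohol to an imine.

New on the product side are H4-C8 and H3-N2; gone are H4-C4 and O3-H3. H4 passes from C4 to C8, and H3 passes from O3 to N2.

What stands on the left of the arrow? The alcohol `Fc1ccccc1[CH2:4][OH:3]` is a benzene ring with a fluorine on one ring carbon and the carbon C4 on the neighbouring ring carbon. C4 bears two hydrogens, H4 among them, and the oxygen O3, which holds H3. The imine `C[N:2]=[CH2:8]` has a double bond between N2 and the methylene end C8, and a methyl group on N2. N2 bears no hydrogen at all.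

What stands on the right? The aldehyde `Fc1ccccc1[CH:4]=[O:3]` has one hydrogen left on C4, beside the ring. C4-O3 rises to a double bond. The amine `C[NH:2][CH3:8]` is dimethylamine, with the former H3 on N2 and two methyl groups on the same nitrogen. One of those methyl groups is C8, with the former H4 among its three hydrogens. C8-N2 drops to a single bond.

A reaction energy is the difference between the separate, relaxed molecules of the two sides; the energies are electronic, in the gas phase; both levels are run on one set of geometries, from B3LYP-D3(BJ)/def2-SVP.

The reaction energy of this step is -11.9 kcal/mol at B3LYP-D3(BJ)/def2-SVP, -8.9 kcal/mol at ωB97M-V/def2-TZVP, a shift of +3.0 kcal/mol.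

For this class (188 counted steps), the same change of level shifts the reaction energy by +1.7 kcal/mol in the median, by +0.2 kcal/mol to +2.8 kcal/mol in eight of ten; this step, one of those counted, lies over that span.

For a further step in this class, add 1.7 kcal/mol to its reaction energy at B3LYP-D3(BJ)/def2-SVP to estimate the one at ωB97M-V/def2-TZVP; 1.5 kcal/mol is the margin, as far as that span reaches from the median; such a margin covers the move from one level to the other and says nothing of the error left at the second; a margin of more than half the median (1.5 kcal/mol on 1.7 kcal/mol) leaves the sign of the shift settled in eight cases of ten and its size open between +0.2 kcal/mol and +2.8 kcal/mol: what carries over is which way, not how far.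

Applied to this step, the rule turns -11.9 kcal/mol into -10.2 kcal/mol (plus 1.7 kcal/mol), against -8.9 kcal/mol at ωB97M-V/def2-TZVP, 1.3 kcal/mol away, inside the margin; the rule aside, 3.0 kcal/mol separates the value at B3LYP-D3(BJ)/def2-SVP from the value at ωB97M-V/def2-TZVP; since the margin is the span's longer side, a step beyond the end nearer the median can still lie inside it.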